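The forecaster pictured a diene at one end of an ether chain and a plain terminal alkene at the other. As drawn, the step is `c1coc([C:1](/[CH:9]=[CH:8]/COC[CH:3]=[CH2:6])=[CH2:7])c1>>c1coc([C:1]2=[CH:9][C@@H:8]3COC[C@@H:3]3[CH2:6][CH2:7]2)c1`. The step drawn here, read from left to right, is an intramolecular Diels-Alder reaction.

The furan ring stands on C1, an inner carbon of the four-carbon unit C7, C1, C9, C8. The ether chain hangs from C8 and runs through a methylene group, the oxygen and a second methylene group to C3, whose double bond goes to the methylene end C6. Two bonds form, C8-C3 and C7-C6. The product holds a five-membered ring with the oxygen in it, fused to a six-membered ring that carries the furan. C9-C1 rises to a double bond, while C8-C9, C1-C7 and C3-C6 each drop to a single bond.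

The forecaster reasoned that neither partner was strongly polarized. It reasoned that the furan ring would be only a mild donor and that the alkoxymethyl group on the alkene would do little more. The forecaster expected no strong pairing that would pull the barrier well below that of a plain diene and a plain alkene. The forecaster argued that the chain would remove the cost of bringing two molecules together. It expected some cost in reaching the closing shape, and it thought the furan ring would have to give up part of its conjugation with the diene. The forecaster concluded with a single barrier figure from these points.

For the new bonds, the forecaster reasoned that the short chain would hold C8 close to C3. It thought that C3 would carry the smaller orbital coefficient on the alkene, and that C7 and C6 would join the two larger ones. The forecaster concluded that these effects would pull against each other, so the two distances should differ only slightly, with C8-C3 expected to be the shorter one. The forecaster judged that the transition state would be central.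

Now the energies. For what comes next, the level is ωB97M-V/def2-TZVP//B3LYP-D3(BJ)/def2-SVP in the gas phase, the energies are given in electronic energy and a barrier is counted from the reactant at its lowest located minimum, unless something else is named. Getting the chain to close costs a barrier of 22.7 kcal/mol at ωB97M-V/def2-TZVP//B3LYP-D3(BJ)/def2-SVP in the gas phase, in electronic energy, above the reactant at its lowest located minimum. The blind forecast of 26.0 kcal/mol for the barrier in electronic energy above the reactant at its lowest located minimum at ωB97M-V/def2-TZVP//B3LYP-D3(BJ)/def2-SVP in the gas phase lies 3.3 kcal/mol over the calculated value. Over the whole ring closure the calculation gives a -44.2 kcal/mol reaction energy at ωB97M-V/def2-TZVP//B3LYP-D3(BJ)/def2-SVP in the gas phase, in electronic energy, between the reactant and the product, each at its lowest located minimum.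

The located saddle point has the two new rings meeting in a cis fusion. The optimised structure has a single imaginary frequency of 465i cm-1, and the path runs in one stage.

The bond beside the chain comes first, with a C8-C3 distance of 2.36 Å at the transition state. The forecast of 2.20 Å for C8-C3 is 0.16 Å shorter than the calculated value. The bond to the two methylene ends shows a C7-C6 distance of 2.17 Å. The forecast of 2.30 Å for C7-C6 is 0.13 Å longer than the calculated value and counts as a hit. But the forecast that C8-C3 would be the shorter of the two forming bonds does not hold. For comparison, the closed rings have a C8-C3 distance of 1.54 Å at the product end of the path and a C7-C6 distance of 1.53 Å.

For the electron count, bond orders are Wiberg bond orders in the IAO basis and charges are IAO charges, at B3LYP-D3(BJ)/def2-SVP. The two new bonds have a C8-C3 bond order of 0.27 at the transition state and a C7-C6 bond order of 0.40. Along the diene carbons the same structure has a C9-C1 bond order of 1.29, a C8-C9 bond order of 1.56 and a C1-C7 bond order of 1.42. The alkene has a C3-C6 bond order of 1.53. C8-C3 makes up 36% of the stretching of the two forming bonds in the imaginary mode, and C7-C6 makes up 64% of the stretching of the two forming bonds in the imaginary mode. C8-C3 stands at 27% of its change in bond order at the transition state, and C7-C6 stands at 40% of its change in bond order. Seen as a pair, the two bonds give a synchronicity of 0.81 at the transition state. On average the two forming bonds stand at 33% of their change in bond order at the transition state. The blind forecast that the transition state would be central does not hold: this is an early transition state.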